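Which bonds have to be made and broken in `[CH:7]#[N+:8][S-:1].CC[C:9](C(C)(C)C)=[O:2]>>CC[C@:9]1(C(C)(C)C)[S:1][N:8]=[CH:7][O:2]1`?

The step drawn here, read from left to right, is a 1,3-dipolar cycloaddition of a nitrile sulfide to a carbonyl group.

Two bonds form: C7-O2 and S1-C9. Two further bonds change their order as drawn: C7-N8 drops from a triple to a double bond, and O2-C9 drops to a single bond. No bond between these atoms breaks outright.

What is the nitrile sulfide? `[CH:7]#[N+:8][S-:1]` is a chain of three heavy atoms, with N8 standing between C7 and S1. C7 carries one hydrogen and is triply bonded to N8. N8 bears a positive formal charge and S1 a negative one, so the molecule is neutral overall. That hydrogen is its only substituent.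

What does the carbonyl partner bring? `CC[C:9](=[O:2])C(C)(C)C` is a ketone, ethyl tert-butyl ketone. Its carbonyl carbon C9 is double-bonded to O2 and carries an ethyl group and a tert-butyl group. Neither group has a bond that changes in this step.

Which end goes to which? The carbon end of the chain, C7, bonds to the carbonyl oxygen O2. The sulfur end, S1, bonds to the carbonyl carbon C9. N8 gains no new partner.

What is new in the product? `CC[C@@:9]1(C(C)(C)C)[O:2][CH:7]=[N:8][S:1]1` holds a new five-membered ring made of S1, N8, C7, O2 and C9. C9 now bears four different groups: the ethyl group, the tert-butyl group, O2 and S1. It is drawn with one defined configuration. C7 now bears its hydrogen, O2 and a double bond to N8. No formal charge remains on N8 or S1.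

In this class two molecules meet at the saddle point; level, geometries and harmonic frequencies: B3LYP-D3(BJ)/def2-SVP; ideal gases, 298.15 K, 1 atm each; barriers count from the separated molecules. A Gibbs free energy of activation adds to the electronic barrier the changes in zero-point energy, thermal enthalpy and, times minus the temperature, entropy. 3.1 kcal/mol in electronic energy, 16.9 kcal/mol in free energy: a correction of +13.8 kcal/mol. By itself the entropy term is +13.0 kcal/mol: two molecules that moved freely are one unit at the saddle point, and that motion is now vibration. 42 reactions counted for the class: a median correction of +13.8 kcal/mol, four in five between +12.3 kcal/mol and +15.1 kcal/mol; here it lies inside that range. For a further reaction of the class: its electronic barrier plus 13.8 kcal/mol, margin 1.5 kcal/mol: enough in at least four of five counted reactions. For this reaction the sum is 16.9 kcal/mol, the computed barrier 16.9 kcal/mol: a gap of 0.0 kcal/mol, inside the margin.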